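I start with the drawing, and I read it atom by atom: `C1CCC(CC1)[C@H](N)C(=O)N1[C@H](CC[C@H]1C#N)[C:9]#[CH:2].c1cc(ccc1OC)[N:1]=[N+:8]=[N-:3]>>O(c1ccc(cc1)-[n:1]1[c:9]([C@@H]2N([C@@H](CC2)C#N)C([C@@H](N)C2CCCCC2)=O)[cH:2][n:3][n:8]1)C`

On the left are two molecules, the substrate and the anisyl azide. The alkyne of the substrate has two carbons. C2 is the terminal one and carries only its hydrogen. C9 is the inner one and carries a ring carbon. That ring is a saturated five-membered ring with one nitrogen. The ring carbon bonded to C9 sits directly next to the ring nitrogen. The nitrogen bears an acyl group, whose alpha carbon has an amino group and a cyclohexyl group. On the far side of that nitrogen, the other neighbouring ring carbon bears the cyano group.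

Now the azide. N1 is bonded to the aromatic ring, which has a methoxy group para to N1. N8 is the central nitrogen and has the formal positive charge. N3 is the terminal nitrogen and has the formal negative charge.

In kind, the step is a cycloaddition of an azide to a terminal alkyne that gives the 1,5-triazole.

I fix the bookkeeping next. Two bonds form: C2-N3 and C9-N1. A ring closes through C2, C9, N1, N8 and N3. In the product, C9 and N1 are bonded neighbours, which puts the substrate's ring right beside the anisyl ring. The neural network potential OrbMol v2 yielded both geometries and energies. The potential was built to copy ωB97M-V with def2-TZVPD. A small network taught on related steps at the potential's target DFT level corrected geometries and energies alike.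

What is open? How long are the two new bonds at the saddle point? Are the two lengths equal? I go to the geometry. The computed saddle point has C2-N3 of length 2.09 Å and C9-N1 at 2.21 Å at the transition state. I set that beside the product. The new ring there has C2-N3 of length 1.35 Å at the end of the path and C9-N1 measuring 1.36 Å in the path's last minimum.

Lengths alone do not finish the picture. I turn to bond orders, and here the charges and the Wiberg bond orders were taken from GFN2-xTB. What do the two new bonds show? The saddle point has a C2-N3 bond order of 0.30 at the transition state and a C9-N1 bond order of 0.23.

Next come the bonds of the old multiple systems. For the alkyne, the same structure shows a C2-C9 bond order of 2.58. For the azide chain, I find an N1-N8 bond order of 1.45 and an N8-N3 bond order of 2.07.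

That settles the geometry. Energy is the last question, and I need its terms.

For the energies, counting starts at the complex of the two partners, in gas-phase electronic energy.

How high is the saddle point? The calculation yields a barrier of 24.9 kcal/mol. Just one starting conformer and arrangement of the partners was followed.

And where does the step finish? The balance of the whole step is a reaction energy of -68.3 kcal/mol, between the minima at either end.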